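Student: If the same saddle point is taken to other levels of theory, how far does its barrier differ from one level to the next?

Tutor: Start with the drawing, `C[CH2:5][C:3]Cl>>C/[CH:5]=[CH:3]\Cl`. On the left, C3 carries the chlorine and has C5 as its only other neighbour. C5 carries a methyl group, H5 and one further hydrogen. On the right, C3 carries the chlorine and the former H5, and C5 carries the methyl group and its remaining hydrogen. The methyl group stays on C5 and the chlorine stays on C3. So H5 has to travel from C5 to C3: the H5-C3 bond forms, the H5-C5 bond breaks, and C5-C3 rises to a double bond.

As drawn, from left to right, this step is a 1,2-shift of hydrogen in a singlet carbene.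

The drawing leaves the energies open. How high does the saddle point stand above the reactant? And how far does that number differ between levels? The saddle point and the minima on both sides were optimised at B3LYP-D3(BJ)/def2-SVP, and every other level here is a single point on those geometries. Each level therefore deals with the same three structures: the reactant, the saddle point and the product. In what comes, energies are given in electronic energy at B3LYP-D3(BJ)/def2-SVP in the gas phase, unless something else is named, and a barrier is counted from the reactant at its lowest located minimum.

Take the differences from the geometry's own level, one level at a time. Begin with a change of basis set alone: in electronic energy in the gas phase, the change from B3LYP-D3(BJ)/def2-SVP to B3LYP-D3(BJ)/def2-TZVP//B3LYP-D3(BJ)/def2-SVP moves the barrier, counted from the reactant at its lowest located minimum, by 0.4 kcal/mol, which counts as about the same. The next level changes both the functional and the basis set of the geometry's own level: in electronic energy in the gas phase, the change from B3LYP-D3(BJ)/def2-SVP to ωB97M-V/def2-TZVP//B3LYP-D3(BJ)/def2-SVP moves the barrier, counted from the reactant at its lowest located minimum, by 0.5 kcal/mol, which counts as about the same. The last level keeps the basis set of the geometry's own level and changes the functional: in electronic energy in the gas phase, the change from B3LYP-D3(BJ)/def2-SVP to ωB97X-D/def2-SVP//B3LYP-D3(BJ)/def2-SVP moves the barrier, counted from the reactant at its lowest located minimum, by 0.6 kcal/mol, which counts as about the same.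

Now the barriers themselves, level by level: with the saddle point and the minima on both sides kept as optimised at B3LYP-D3(BJ)/def2-SVP, the barrier in electronic energy above the reactant at its lowest located minimum in the gas phase comes to 8.5 kcal/mol at B3LYP-D3(BJ)/def2-SVP, 8.9 kcal/mol at B3LYP-D3(BJ)/def2-TZVP, 7.9 kcal/mol at ωB97M-V/def2-TZVP and 7.8 kcal/mol at ωB97X-D/def2-SVP.

One question remains, and it concerns the two ends of the path. How much energy separates the two sides? For `CC[C]Cl` going to `C/C=C\Cl`, the calculation finds a -62.0 kcal/mol reaction energy in electronic energy between the separate, relaxed molecules of the two sides at B3LYP-D3(BJ)/def2-SVP in the gas phase. Taking the levels in the same order, next comes a -60.7 kcal/mol reaction energy in electronic energy between the separate, relaxed molecules of the two sides at B3LYP-D3(BJ)/def2-TZVP//B3LYP-D3(BJ)/def2-SVP in the gas phase. Then there is a -59.2 kcal/mol reaction energy in electronic energy between the separate, relaxed molecules of the two sides at ωB97M-V/def2-TZVP//B3LYP-D3(BJ)/def2-SVP in the gas phase. The last level gives a -62.1 kcal/mol reaction energy in electronic energy between the separate, relaxed molecules of the two sides at ωB97X-D/def2-SVP//B3LYP-D3(BJ)/def2-SVP in the gas phase.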